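`C[C:4]([CH:2]=[CH2:3])=[CH2:8].C[N:5]=[O:1]>>C[C:4]1=[CH:2][CH2:3][O:1][N:5](C)[CH2:8]1` and `F[C:4]([CH:2]=[CH2:3])=[CH2:8].C[N:5]=[O:1]>>C[N:5]1[CH2:8][C:4](F)=[CH:2][CH2:3][O:1]1`

Read from left to right, both reactions drawn here are of one class: each is a hetero-Diels-Alder reaction of a diene with a heterodienophile.

The single change between the two structures is the group on C4: a methyl group in the methyl member, a fluorine atom in the fluoro member. In each diene, C8-C4 and C2-C3 are double bonds, joined by the single bond C4-C2. The partner in both reactions is nitrosomethane, in which N5 carries a methyl group and is double-bonded to O1. Two bonds form: C8-N5 and C3-O1. C4-C2 rises to a double bond. C8-C4 drops to a single bond, C2-C3 drops to a single bond, and N5-O1 drops to a single bond. C4 belongs to neither new bond; it is directly bonded to C8, the carbon end of C8-N5. Each product is a six-membered ring in which O1 and N5 are adjacent, N5 keeps its methyl group, and C4 keeps the varied group.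

Each structure is the one optimised at B3LYP-D3(BJ)/def2-SVP, whatever the level of its energy; every barrier below is an electronic energy in the gas phase; a barrier means, for both members, the height above the separated molecules; which barrier is the lower is said only for gaps over 1.0 kcal/mol. At B3LYP/def2-SVP the barrier is 17.4 kcal/mol for the methyl member and 18.6 kcal/mol for the fluoro member: the two lie 1.2 kcal/mol apart, and the methyl member has the lower barrier. The methyl member's barrier stands at 11.8 kcal/mol and the fluoro member's at 12.8 kcal/mol at B3LYP-D3(BJ)/def2-SVP: the two lie 1.0 kcal/mol apart, too close to call. Between B3LYP/def2-SVP and B3LYP-D3(BJ)/def2-SVP the two barriers move by -5.6 kcal/mol (the methyl member) and -5.8 kcal/mol (the fluoro member); the gap, the fluoro member's barrier less the methyl member's, goes from +1.2 kcal/mol to +1.0 kcal/mol: a move of 0.2 kcal/mol. Across 509 counted pairs of 516 reactions in this class, the same change of level moves a barrier by 7.2 kcal/mol in the median and a pair's gap by 0.3 kcal/mol, sizes without sign; eight of ten gaps move by 0.8 kcal/mol or less; 349 of the pairs have a gap that is called at B3LYP/def2-SVP: at B3LYP-D3(BJ)/def2-SVP the order is kept in 322 of these, turned round in 2 and too close to call in 25; the count holds this pair too. Should a further pair of this class come up, what the gap is at B3LYP/def2-SVP serves as the estimate at B3LYP-D3(BJ)/def2-SVP, and 0.8 kcal/mol is what eight of ten keep within; the barriers themselves move at least twice as far: 7.2 kcal/mol in the median against 0.3 kcal/mol; what is counted is how the change of level carries through a pair, not the error of either level. The gap of this pair moves by 0.2 kcal/mol, which lies within the 0.8 kcal/mol of eight in ten; the order of the two is called at B3LYP/def2-SVP and too close to call at B3LYP-D3(BJ)/def2-SVP.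

How often such an estimate holds was counted on some computed cases of the class; for further cases it may hold less often.

Outside that comparison, on the same geometries, the more reliable ωB97M-V/def2-TZVP gives barriers of 22.2 kcal/mol for the methyl member and 23.0 kcal/mol for the fluoro member.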